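Which bonds have to be made and broken in `CC[C@@H:4](C(C)(C)C)[C:8](=O)[CH:7]=[N+:6]=[N-:2]>>CC[C@@H:4](C(C)(C)C)[CH:7]=[C:8]=O.[N:6]#[N:2]`? C4-C7 has to form, and C4-C8 and C7-N6 have to break.

Which atom is which? C4 is the stereocentre: it carries a hydrogen, an ethyl group and a tert-butyl group, and in the reactant it is joined to the carbonyl carbon C8. C8 bears the oxygen and is joined on its other side to C7, the carbon with one hydrogen that holds the diazo group. N6 is the inner nitrogen of that group, with the formal positive charge, and N2 is the outer one, with the formal negative charge.

What moves? The alkyl carbon C4 and its three substituents leave C8 and arrive at C7, the neighbouring carbon. Nothing in the drawing touches the ethyl group, the tert-butyl group or the hydrogen on C4. In the drawn product, C7 simply stands at C4 in the place of C8.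

What becomes of the remaining atoms? One molecule goes in and two come out. C7 keeps its hydrogen and holds C4 in place of N6. C8-C7 rises to a double bond, and the oxygen stays on C8, which is the central carbon of the ketene `CC[C@H](C=C=O)C(C)(C)C`. N6-N2 rises to a triple bond, and the two nitrogens depart as `N#N`, with no formal charge left on either of them.

How high is the saddle point on the way from the diazo ketone to the ketene and dinitrogen?

No structure was relaxed in a solvent: each number there rests on single points at the gas-phase geometries and is set against the gas phase; energies are electronic, at B3LYP-D3(BJ)/def2-SVP, the barrier counted from the minimum at the reactant end of the path; 0.5 kcal/mol or less counts as about the same. The calculation gives this step a barrier of 42.6 kcal/mol in the gas phase.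

For acetonitrile, the conductor-like model lowers the barrier by 0.5 kcal/mol; SMD leaves it unchanged to the tenth of a kcal/mol: both count as about the same as in the gas phase. For toluene, the conductor-like model lowers the barrier by 0.3 kcal/mol; SMD raises it by 0.6 kcal/mol: the first counts as about the same as in the gas phase. Between the two solvents in the conductor-like model the barrier differs by 0.2 kcal/mol, which counts as about the same.

The charges are IAO charges. The labelled atoms are, as drawn, the stereocentre C4, the carbonyl carbon C8, the diazo carbon C7 and the nitrogens N6 and N2, and at them C4-C7 forms, C4-C8 and C7-N6 break, C8-C7 rises to a double bond and N6-N2 rises to a triple bond. At the transition state the labelled atoms bear 0.34 e less charge, signs aside, than at the reactant end of the path. Take 100 steps computed alike whose labelled atoms bear over 0.10 e less charge, signs aside, at the transition state: acetonitrile in the conductor-like model lowers the barrier in 31 of them, leaves it about the same in 36 and raises it in 33; this step is among the 36 with about the same barrier; in SMD acetonitrile leaves this step's barrier about the same. B3LYP-D3(BJ)/def2-SVP puts this step's gas-phase barrier too high: on the same geometries ωB97M-V/def2-TZVP gives 32.8 kcal/mol.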